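Bonds to keep track of in this step, as drawn: `CCO[C@H:6]1[CH2:4][CH:2]=[N:1]1>>CCO/[CH:6]=[N:1]/[CH:2]=[CH2:4]`. C4-C6 breaks. C4-C2 rises to a double bond. N1-C6 rises to a double bond. C2-N1 drops to a single bond.

Reading the left side: the ring atoms are N1, C2, C4 and C6, so the reactant is a four-membered ring with one nitrogen. C6 carries the ethoxy group and one hydrogen, C4 is the methylene carbon of the ring, and C2 carries one hydrogen and is doubly bonded to N1. Reading the right side: the ring is gone, and an open chain runs from the ethoxy group through C6, N1 and C2 to C4, which is now the methylene end. C6 is a stereocentre on the left and a doubly bonded carbon on the right. Same atoms on both sides, so reactant and product are isomers.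

The step drawn here, read from left to right, is a four-electron ring opening of a 1-azetine.

The saddle point and the minima on both sides were optimised at B3LYP-D3(BJ)/def2-SVP. B3LYP/def2-SVP and ωB97X-D/def2-TZVP enter as single points on those structures. How high is the barrier to breaking C4-C6? How far does that barrier differ from level to level? And how far does the reaction energy differ?

The convention for these notes: energies are given in electronic energy at B3LYP-D3(BJ)/def2-SVP in the gas phase, unless something else is named, and a barrier is counted from the reactant at its lowest located minimum.

Two changes of level to go through, and I start with the one that keeps the basis set of the geometry's level. Going from B3LYP-D3(BJ)/def2-SVP to B3LYP/def2-SVP//B3LYP-D3(BJ)/def2-SVP, in electronic energy in the gas phase, moves the barrier, counted from the reactant at its lowest located minimum, by 0.8 kcal/mol, which counts as about the same. Next comes the change of both functional and basis set. Going from B3LYP-D3(BJ)/def2-SVP to ωB97X-D/def2-TZVP//B3LYP-D3(BJ)/def2-SVP, in electronic energy in the gas phase, raises the barrier, counted from the reactant at its lowest located minimum, by 3.8 kcal/mol.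

Now the barriers themselves, in that order, with the geometry's own level at the head. With the saddle point and the minima on both sides kept as optimised at B3LYP-D3(BJ)/def2-SVP, the barrier in electronic energy above the reactant at its lowest located minimum in the gas phase comes to 20.8 kcal/mol at B3LYP-D3(BJ)/def2-SVP, 21.6 kcal/mol at B3LYP/def2-SVP and 24.6 kcal/mol at ωB97X-D/def2-TZVP.

Now the other end of the step, the open chain `C=C/N=C/OCC` set against the ring `CCO[C@H]1CC=N1`. The calculation finds a reaction energy in electronic energy between the separate, relaxed molecules of the two sides at B3LYP-D3(BJ)/def2-SVP in the gas phase that comes to -20.9 kcal/mol. The next line in my notes is a reaction energy in electronic energy between the separate, relaxed molecules of the two sides at B3LYP/def2-SVP//B3LYP-D3(BJ)/def2-SVP in the gas phase that comes to -21.2 kcal/mol. Closing the same order of levels stands a reaction energy in electronic energy between the separate, relaxed molecules of the two sides at ωB97X-D/def2-TZVP//B3LYP-D3(BJ)/def2-SVP in the gas phase that comes to -15.7 kcal/mol.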